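`FC(F)(F)OC[C:3](COC(F)(F)F)=[O+:4][O-:2].C[OH:7]`

Which of the bonds C3-O7, O2-H7 and O7-H7 have to be made, and which broken, in `FC(F)(F)OC[C:3](COC(F)(F)F)=[O+:4][O-:2].C[OH:7]>>C[O:7][C:3](COC(F)(F)F)(COC(F)(F)F)[O:4][OH:2]`?

As drawn, from left to right, this step is an addition of the O-H bond of a single water or alcohol molecule across a carbonyl oxide, computed in the gas phase.

C3-O7 and O2-H7 are new on the product side, and O7-H7 is gone. Two bonds form and one breaks, and H7 passes from O7 to O2. C3-O4, drawn as a double bond on the left, drops to a single bond on the right.

What is the carbonyl oxide in this step? It is `[O-:2][O+:4]=[C:3](COC(F)(F)F)COC(F)(F)F`. Its central oxygen, O4, stands between C3 and the terminal oxygen, O2. O4 carries a formal positive charge and O2 a formal negative charge. C3 bears no hydrogen. Besides O4, it holds two identical arms, each a methylene group joined to an oxygen that carries a trifluoromethyl group.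

What is the other molecule on the left? It is methanol, `C[OH:7]`. Its oxygen, O7, carries a methyl group and H7, and the molecule has no formal charges.

What stands on the right? The two molecules of the left side have become one, `C[O:7][C:3](COC(F)(F)F)(COC(F)(F)F)[O:4][OH:2]`, and it has no formal charges. C3 now has four single bonds: to O7, to O4 and to the two methylene carbons of the arms. O7 is a methoxy oxygen on C3. O4 and O2 form a hydroperoxy group on the same carbon, with H7 at its end on O2.

All energies are electronic energies in the gas phase; one set of geometries, optimised at B3LYP-D3(BJ)/def2-SVP, serves both levels; each reaction energy is taken between the separate, relaxed molecules of the two sides.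

This step's reaction energy reads -50.5 kcal/mol at B3LYP-D3(BJ)/def2-SVP and -43.9 kcal/mol at B3LYP-D3(BJ)/def2-TZVP; that is a shift of +6.6 kcal/mol.

For this class (95 counted steps), the median shift is +8.8 kcal/mol, with eight of ten between +6.6 kcal/mol and +10.3 kcal/mol; among those counted, this step lies at the lower end of that span.

With a further step of this class in hand, the class's rule gives that step's reaction energy at B3LYP-D3(BJ)/def2-TZVP as the one at B3LYP-D3(BJ)/def2-SVP plus 8.8 kcal/mol, allowing 2.2 kcal/mol (how far that span reaches from its median); such a margin covers the move from one level to the other and says nothing of the error left at the second.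

On this step: -50.5 kcal/mol plus 8.8 kcal/mol gives -41.7 kcal/mol; at B3LYP-D3(BJ)/def2-TZVP the calculation gives -43.9 kcal/mol, 2.2 kcal/mol away, inside the margin.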